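The ring of `[CH:4]1=[C:8](c2ccco2)[CH2:6]O[CH2:5]1` is five-membered and holds one oxygen. C4 and C8 share the ring double bond, and C8 also carries a furan ring as a substituent. C5 is joined to C4 and C6 to C8; these two saturated carbons flank the ring oxygen, and each bears two hydrogens. Comparing the two sides of the reaction, the C5-H5 and H6-C6 bonds break and the H6-H5 bond forms. C6-C8 and C4-C5 rise to double bonds, C8-C4 drops to a single bond, and the ring becomes a second furan. The step drawn here, read from left to right, is a loss of dihydrogen from a five-membered ring (a 1,4-elimination across the ring).

From these structures the forecaster reasoned that the step would be costly. It reasoned that both bonds to hydrogen would have to stretch far before the new H6-H5 bond was worth much. The ring oxygen was expected to offer slight help. The forecaster judged the attached furan too remote from the breaking bonds to change the barrier much. A gain from forming the new furan ring was expected. The forecaster reasoned that trading two bonds to hydrogen for one bond between the hydrogens and one additional pi bond would still leave the products above the reactant.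

Energies are given in electronic energy at ωB97M-V/def2-TZVP//B3LYP-D3(BJ)/def2-SVP in the gas phase, unless something else is named, and a barrier is counted from the reactant at its lowest located minimum. For the saddle point of this step the calculation gives a barrier of 55.1 kcal/mol in electronic energy above the reactant at its lowest located minimum at ωB97M-V/def2-TZVP//B3LYP-D3(BJ)/def2-SVP in the gas phase. The blind forecast of 66.0 kcal/mol for the barrier in electronic energy above the reactant at its lowest located minimum at ωB97M-V/def2-TZVP//B3LYP-D3(BJ)/def2-SVP in the gas phase came out 10.9 kcal/mol too high.

The next kind of energy brings in the vibrations at their zero point, and the step then shows a barrier of 50.5 kcal/mol in electronic energy with zero-point energy above the reactant at its lowest located minimum at ωB97M-V/def2-TZVP//B3LYP-D3(BJ)/def2-SVP in the gas phase. The enthalpy of activation is the enthalpy difference between the saddle point and the reactant, which includes zero-point and thermal energy. In that kind of energy the step has a barrier of 50.0 kcal/mol in enthalpy above the reactant at its lowest located minimum at ωB97M-V/def2-TZVP//B3LYP-D3(BJ)/def2-SVP in the gas phase. Free energy comes next, with a barrier of 51.1 kcal/mol in free energy (harmonic, 1 atm) above the reactant at its lowest located minimum at ωB97M-V/def2-TZVP//B3LYP-D3(BJ)/def2-SVP in the gas phase. Going from electronic energy to free energy (harmonic, 1 atm) at B3LYP-D3(BJ)/def2-SVP in the gas phase lowers the barrier, counted from the reactant at its lowest located minimum, by 4.0 kcal/mol. Turning to the treatment of the low modes, the figure is a barrier of 51.1 kcal/mol in free energy (low modes after Grimme, 1 atm) above the reactant at its lowest located minimum at ωB97M-V/def2-TZVP//B3LYP-D3(BJ)/def2-SVP in the gas phase. The standard state enters last, with a barrier of 51.1 kcal/mol in free energy (harmonic, 1 M) above the reactant at its lowest located minimum at ωB97M-V/def2-TZVP//B3LYP-D3(BJ)/def2-SVP in the gas phase and a barrier of 51.1 kcal/mol in free energy (low modes after Grimme, 1 M) above the reactant at its lowest located minimum at ωB97M-V/def2-TZVP//B3LYP-D3(BJ)/def2-SVP in the gas phase.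

The count also has a second starting point. Back in electronic energy, the minimum that the path itself reaches on the reactant side serves as the zero for a barrier of 54.0 kcal/mol in electronic energy above the minimum at the reactant end of the path at ωB97M-V/def2-TZVP//B3LYP-D3(BJ)/def2-SVP in the gas phase.

The other end of the step holds `c1coc(-c2ccoc2)c1` and dihydrogen, and the computed balance between the two sides is a reaction energy in electronic energy between the separate, relaxed molecules of the two sides at ωB97M-V/def2-TZVP//B3LYP-D3(BJ)/def2-SVP in the gas phase that comes to 15.6 kcal/mol. The blind forecast of 11.0 kcal/mol for the reaction energy in electronic energy between the separate, relaxed molecules of the two sides at ωB97M-V/def2-TZVP//B3LYP-D3(BJ)/def2-SVP in the gas phase came out 4.6 kcal/mol too low.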